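Which bonds change when this chlorinated pyrone meets this alkyne, and what sits at the atoms involved?

Read the groups at the reacting atoms off the drawing: `O=c1o[cH:9][cH:8][cH:4][c:2]1Cl.FC(F)[C:1]#[CH:5]>>O=C1O[C@H:9]2[CH:8]=[CH:4][C@:2]1(Cl)[C:1](C(F)F)=[CH:5]2`. As drawn, from left to right, this step is a Diels-Alder reaction of a 2-pyrone with an alkyne.

In the pyrone ring, C2 carries the chlorine and stands next to the carbonyl carbon, and C9 carries a hydrogen and stands next to the ring oxygen. C4 and C8 lie between these two atoms, each with one hydrogen. In the alkyne, C1 carries the difluoromethyl group and C5 carries a hydrogen. Two bonds form, C2-C1 and C9-C5: the alkyne carbon with the difluoromethyl group joins the carbon with the chlorine, and the alkyne carbon with the hydrogen joins the carbon next to the ring oxygen. Within the pyrone ring, C2-C4 and C8-C9 each drop to a single bond, and C4-C8 rises to a double bond. C1-C5, a triple bond in the alkyne, is a double bond in the product. There, the carbonyl carbon and the ring oxygen form a bridge between C2 and C9.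

One level serves throughout, B3LYP-D3(BJ)/def2-SVP, and the energies are electronic; the zero of every barrier is the separated molecules; the structures are the gas-phase ones throughout, and a solvent model is laid on them in single-point calculations. This step's barrier stands at 16.1 kcal/mol in the gas phase and at 17.2 kcal/mol in a conductor-like polarizable continuum model of acetonitrile, and the shift is +1.1 kcal/mol. Looking at all 389 counted steps of this class, the median of the shifts is +1.3 kcal/mol, and +0.4 kcal/mol to +2.2 kcal/mol is the span of eight in ten; this step is one of the counted; it lies within that span. If a further step of this class is in question, the class's rule gives that step's barrier in the conductor-like model of acetonitrile as the one in the gas phase plus 1.3 kcal/mol; the margin on that is 0.9 kcal/mol (so far does the span reach from its median); the margin is as wide as the shift scatters in the class and says nothing of a model's accuracy; more than half of the median shift is margin here (0.9 kcal/mol of 1.3 kcal/mol): the direction carries to a further step, the size much less so. Taking this step as the case, 16.1 kcal/mol plus 1.3 kcal/mol is 17.4 kcal/mol, beside 17.2 kcal/mol computed in the conductor-like model of acetonitrile, so that 0.2 kcal/mol lies between the two, inside the margin; the barrier in the gas phase, left as it is, lies 1.1 kcal/mol from the value computed in the conductor-like model of acetonitrile.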